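Take the step as drawn, `COC/[N:2]=[CH:6]/[N-:3][N+:1]#[C:5]C>>COC[n:2]1[c:5](C)[n:1][n:3][cH:6]1`. The two atoms that have to join each carry one group: N2 bears a methoxymethyl group and C5 a methyl group. Next to them, N2 is double-bonded to C6, which carries a hydrogen, and C5 is triple-bonded to N1, which bears the formal positive charge, while its neighbour N3 bears the formal negative charge. The product is a five-membered ring. C5-N2 is the new bond that closes it. As drawn, C6-N2 drops to a single bond, C5-N1 drops to a double bond and N3-C6 rises to a double bond. The step drawn here, read from left to right, is a ring closure of an N-imidoyl nitrile imine to a 4H-1,2,4-triazole.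

How high is the saddle point between these two structures? And what becomes of that height when the kind of energy, the method or the medium is changed? For all that comes, energies are given in electronic energy at ωB97M-V/def2-TZVP//B3LYP-D3(BJ)/def2-SVP in the gas phase, unless something else is named, and a barrier is counted from the reactant at its lowest located minimum. On that footing the step has a barrier of 5.2 kcal/mol in electronic energy above the reactant at its lowest located minimum at ωB97M-V/def2-TZVP//B3LYP-D3(BJ)/def2-SVP in the gas phase.

The kinds of energy can now be taken in turn. Zero-point energy is the vibrational energy that a molecule retains in its ground state. With this term included, the step has a barrier of 4.6 kcal/mol in electronic energy with zero-point energy above the reactant at its lowest located minimum at ωB97M-V/def2-TZVP//B3LYP-D3(BJ)/def2-SVP in the gas phase. Enthalpy comes next, and the calculation places a barrier of 4.1 kcal/mol in enthalpy above the reactant at its lowest located minimum at ωB97M-V/def2-TZVP//B3LYP-D3(BJ)/def2-SVP in the gas phase on the step. Passing to free energy, the step shows a barrier of 5.6 kcal/mol in free energy (harmonic, 1 atm) above the reactant at its lowest located minimum at ωB97M-V/def2-TZVP//B3LYP-D3(BJ)/def2-SVP in the gas phase. The treatment of the low modes is the next setting, and it gives a barrier of 5.3 kcal/mol in free energy (low modes after Grimme, 1 atm) above the reactant at its lowest located minimum at ωB97M-V/def2-TZVP//B3LYP-D3(BJ)/def2-SVP in the gas phase. The standard state remains. The step then has a barrier of 5.6 kcal/mol in free energy (harmonic, 1 M) above the reactant at its lowest located minimum at ωB97M-V/def2-TZVP//B3LYP-D3(BJ)/def2-SVP in the gas phase.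

Which figure does each electronic method give on the same structures? On the geometries optimised at B3LYP-D3(BJ)/def2-SVP, the saddle point's and those of the minima on both sides, the barrier in electronic energy above the reactant at its lowest located minimum in the gas phase comes to 6.4 kcal/mol at B3LYP-D3(BJ)/def2-SVP, 6.8 kcal/mol at M06-2X/6-311+G(d,p), 7.4 kcal/mol at M06-2X/def2-TZVP, 6.1 kcal/mol at ωB97X-D/def2-SVP and 5.2 kcal/mol at ωB97M-V/def2-TZVP.

Last comes the medium, with two continuum models for each of two solvents. For the first solvent, going from the gas phase to a conductor-like polarizable continuum model of acetonitrile at B3LYP-D3(BJ)/def2-SVP, in electronic energy, raises the barrier, counted from the reactant at its lowest located minimum, by 1.1 kcal/mol. With its second model, going from the gas phase to the SMD (solvation model based on density) continuum model of acetonitrile at B3LYP-D3(BJ)/def2-SVP, in electronic energy, raises the barrier, counted from the reactant at its lowest located minimum, by 1.4 kcal/mol. For the other solvent, going from the gas phase to a conductor-like polarizable continuum model of toluene at B3LYP-D3(BJ)/def2-SVP, in electronic energy, moves the barrier, counted from the reactant at its lowest located minimum, by 0.6 kcal/mol, which counts as about the same, and going from the gas phase to the SMD (solvation model based on density) continuum model of toluene at B3LYP-D3(BJ)/def2-SVP, in electronic energy, raises the barrier, counted from the reactant at its lowest located minimum, by 1.2 kcal/mol.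

The step leads to `COCn1cnnc1C`. The path shows a reaction energy of -53.7 kcal/mol in electronic energy between the minima at the two ends of the path at B3LYP-D3(BJ)/def2-SVP in the gas phase. The step has a reaction energy of -61.2 kcal/mol in electronic energy between the minima at the two ends of the path at ωB97M-V/def2-TZVP//B3LYP-D3(BJ)/def2-SVP in the gas phase.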